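Which bonds does the step `F[C:6]([CH:5]=[CH2:8])=[CH2:7].c1csc([CH:1]=[O:9])c1>>F[C:6]1=[CH:5][CH2:8][O:9][C@@H:1](c2cccs2)[CH2:7]1` make and break, and what does the calculation give for its barrier? The step drawn here, read from left to right, is a hetero-Diels-Alder reaction of a diene with a heterodienophile. The bonds to be made are C7-C1 and C8-O9. What is lost is one bond of each drawn double bond: C1-O9 drops to a single bond, C7-C6 drops to a single bond, C5-C8 drops to a single bond, and C6-C5 rises to a double bond. The diene is a chain of four carbons, C7, C6, C5 and C8, whose ends C7 and C8 are methylene groups; C6 bears the fluorine and C5 a hydrogen. The heterodienophile is an aldehyde: C1 bears a hydrogen and a thiophene ring, joined through the ring carbon next to sulfur, and O9 is the carbonyl oxygen. At the saddle point the reacting atoms form a ring of six atoms, endo in shape. The product has a new six-membered ring, with O9 as its one oxygen, bound to C8 and C1. C1 is now a stereocentre bearing hydrogen, the thiophene ring, O9 and C7, and the fluorine stands on the new ring's one carbon-carbon double bond. In this class two molecules meet at the saddle point; level, geometries and harmonic frequencies: B3LYP-D3(BJ)/def2-SVP, gas phase; both barriers count from the separated molecules. The zero-point energy is the vibrational energy left at absolute zero; the saddle point's share less the starting point's is added to the electronic barrier. +1.7 kcal/mol: that is the correction of this step, whose barrier is 20.5 kcal/mol in electronic energy and 22.2 kcal/mol with zero-point energy. Among 630 steps of this class the correction runs from +1.4 kcal/mol to +2.5 kcal/mol in four cases of five, with +2.0 kcal/mol as its median; the step told here lies inside that range. On a further step of the class add 2.0 kcal/mol to the electronic barrier and keep a margin of 0.6 kcal/mol: that held in at least four of five counted steps. This step's own sum, 22.5 kcal/mol, misses the computed 22.2 kcal/mol by 0.3 kcal/mol: inside the margin.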